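For the step `FC(F)(F)OC[C@@:7]1([Cl:8])[N:1]=[N:6]1>>FC(F)(F)OC[C:7][Cl:8].[N:1]#[N:6]`, how far along its path does the saddle point lie, how does that go with the reaction energy, and where does the step stand among its like? The bonds to be broken are C7-N1 and C7-N6, the two bonds that tie the carbon atom C7 to the nitrogen atoms N1 and N6. As drawn, from left to right, this step is a loss of dinitrogen from a diazirine to a carbene. The reactant is `FC(F)(F)OCC1(Cl)N=N1`, one molecule with one ring of three atoms: one carbon and two nitrogens, the two nitrogens joined by a double bond. In the labelled form, `FC(F)(F)OC[C@@:7]1([Cl:8])[N:1]=[N:6]1`, the ring carbon is C7 and the ring nitrogens are N1 and N6. Each of C7-N1 and C7-N6 is drawn as a single bond in the reactant, and each breaks in this step. In the same step N1-N6 rises from a double bond to a triple bond, and the two nitrogen atoms depart as the product `N#N`. The other product is `FC(F)(F)OC[C:7][Cl:8]`, the carbene, in which C7 holds two bonds, one to the chlorine atom Cl8 and one to a methylene carbon. Between the two sides of the arrow no new bond appears: every pair of atoms bonded in the products is already bonded in the reactant.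

Now the groups at the reacting atoms. In the reactant, C7 carries no hydrogen: its four bonds go to N1, N6, Cl8 and the methylene carbon. Neither N1 nor N6 bears a substituent: each has C7 and the other nitrogen as its only neighbours. Next to C7 stands the methylene group, which is joined through an oxygen atom to a trifluoromethyl group. The oxygen atom is thus the second atom out from C7 along the chain, and the trifluoromethyl carbon the third. No atom on either side of the arrow carries a formal charge. The methylene group, the oxygen atom and the trifluoromethyl group are drawn alike on both sides.

Energies are electronic, at B3LYP-D3(BJ)/def2-SVP in the gas phase, counted from the minimum at the reactant end of the path; how far a bond has come means the share made of its change in Wiberg bond order between the path's two ends. This step's barrier is 31.6 kcal/mol and its reaction energy +8.5 kcal/mol. The saddle point in numbers: C7-N1 2.06 Å (bond order 0.48) and C7-N6 1.76 Å (bond order 0.62). The 54 steps of its class, computed alike, have a median of 37% for how far the two breaking bonds have come at the saddle point, and eight of ten lie between 31% and 42%; here it is 43% on the mean: this step lies at the upper edge of that span, within a point of its end. Of these steps the half with a reaction energy of +2.2 kcal/mol or under has its saddle points at a median of 35%, the other half at 41%: in this class the bonds have come less far at the saddle points of the steps with the lower reaction energies; this step is of the half with the higher reaction energies. Three classes, computed alike and ordered by their median reaction energies, each with that median and, behind it, the median of how far the bonds have come at its saddle points: a 1,3-dipolar cycloaddition of a nitrile ylide to an imine, 31 steps: -57.1 kcal/mol, 26%; a Diels-Alder reaction of a 2-pyrone with an alkene, 34 steps: -13.6 kcal/mol, 40%; this step's class, 54 steps: +2.2 kcal/mol, 37%. In this step's class the bonds have come within 6 points of the class's median in eight of ten or more of the steps: so much to allow for on a next step of the class; less far the lower that next step's reaction energy. At the more reliable ωB97M-V/def2-TZVP the median reaction energy for this step's class would be about -3 kcal/mol in place of +2.2 kcal/mol, so over half of the steps counted for it are downhill, not uphill. At ωB97M-V/def2-TZVP the median reaction energy for the Diels-Alder reaction of a 2-pyrone with an alkene would be about -21 kcal/mol in place of -13.6 kcal/mol.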